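Let us start with the two molecules on the board, `COC(=O)[C:2]#[N+:6][S-:4]` and `c1coc([C:8]2=[CH:1]CCC2)c1`. C2 carries the ester group and is triple-bonded to N6, and N6 carries S4 at the end of the chain. In the cyclopentene ring, C8 carries the furan ring and is double-bonded to C1, which has one hydrogen. On the other side of the arrow we draw `COC(=O)[C:2]1=[N:6][S:4][C@@H:1]2CCC[C@:8]12c1ccco1`. C2-C8 and S4-C1 are the new bonds, C2-N6 drops to a double bond, and C8-C1 drops to a single bond.

The step drawn here, read from left to right, is a 1,3-dipolar cycloaddition of a nitrile sulfide to an alkene.

Before we look at any numbers, let us follow the forecaster. The forecaster reasoned that this dipole should be inherently reactive. It expected the ester group to lower the acceptor orbital of the dipole, and it expected the furan ring to raise the donor orbital of the alkene. It expected the new quaternary centre at C8 to push the barrier up. It also expected the lost conjugation between the alkene and the furan ring to push the same way. For the energy of the whole step, the forecaster reasoned that two new bonds and the quenching of the charge-separated dipole should carry the step downhill. It expected the lost conjugation and the quaternary carbon to temper that release.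

Now we fix our convention: barriers are counted from the separated molecules; unless something else is named they are given in electronic energy, in the gas phase, at ωB97M-V/def2-TZVP//B3LYP-D3(BJ)/def2-SVP. How high is the saddle point, then? The calculation gives a barrier of 5.8 kcal/mol in electronic energy above the separated molecules at ωB97M-V/def2-TZVP//B3LYP-D3(BJ)/def2-SVP in the gas phase. The blind forecast of 12.0 kcal/mol for the barrier in electronic energy above the separated molecules at ωB97M-V/def2-TZVP//B3LYP-D3(BJ)/def2-SVP in the gas phase lies 6.2 kcal/mol over the calculated value.

Let us walk through the kinds of energy. Next on the board goes a barrier of 6.6 kcal/mol in electronic energy with zero-point energy above the separated molecules at ωB97M-V/def2-TZVP//B3LYP-D3(BJ)/def2-SVP in the gas phase. Beside it we write a barrier of 6.2 kcal/mol in enthalpy above the separated molecules at ωB97M-V/def2-TZVP//B3LYP-D3(BJ)/def2-SVP in the gas phase. The free energies open with a barrier of 20.2 kcal/mol in free energy (harmonic, 1 atm) above the separated molecules at ωB97M-V/def2-TZVP//B3LYP-D3(BJ)/def2-SVP in the gas phase. The line below it holds a barrier of 21.1 kcal/mol in free energy (low modes after Grimme, 1 atm) above the separated molecules at ωB97M-V/def2-TZVP//B3LYP-D3(BJ)/def2-SVP in the gas phase. The standard state is the reference pressure or concentration to which a free energy refers, and for dissolved species it is a fixed molar concentration. Changing the standard state, we write a barrier of 18.3 kcal/mol in free energy (harmonic, 1 M) above the separated molecules at ωB97M-V/def2-TZVP//B3LYP-D3(BJ)/def2-SVP in the gas phase and a barrier of 19.2 kcal/mol in free energy (low modes after Grimme, 1 M) above the separated molecules at ωB97M-V/def2-TZVP//B3LYP-D3(BJ)/def2-SVP in the gas phase.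

Now the level of theory. Keeping the structures of the saddle point and of the minima on both sides as B3LYP-D3(BJ)/def2-SVP gave them, the barrier in electronic energy above the separated molecules in the gas phase is 2.6 kcal/mol at B3LYP-D3(BJ)/def2-SVP, 5.6 kcal/mol at M06-2X/6-311+G(d,p), 8.4 kcal/mol at M06-2X/def2-TZVP, 5.4 kcal/mol at PBE0-D3(BJ)/def2-TZVP and 5.8 kcal/mol at ωB97M-V/def2-TZVP. Taking the shifts one at a time, going from B3LYP-D3(BJ)/def2-SVP to M06-2X/6-311+G(d,p)//B3LYP-D3(BJ)/def2-SVP, in electronic energy in the gas phase, raises the barrier, counted from the separated molecules, by 3.0 kcal/mol. Likewise, going from B3LYP-D3(BJ)/def2-SVP to M06-2X/def2-TZVP//B3LYP-D3(BJ)/def2-SVP, in electronic energy in the gas phase, raises the barrier, counted from the separated molecules, by 5.8 kcal/mol. The last line of this column is this: going from B3LYP-D3(BJ)/def2-SVP to PBE0-D3(BJ)/def2-TZVP//B3LYP-D3(BJ)/def2-SVP, in electronic energy in the gas phase, raises the barrier, counted from the separated molecules, by 2.8 kcal/mol.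

Where does the step lead? The path ends on a reaction energy in electronic energy between the minima at the two ends of the path at B3LYP-D3(BJ)/def2-SVP in the gas phase that comes to -33.4 kcal/mol. Beside it stands a reaction energy in electronic energy between the minima at the two ends of the path at ωB97M-V/def2-TZVP//B3LYP-D3(BJ)/def2-SVP in the gas phase that comes to -46.5 kcal/mol. We close the column with a reaction energy in electronic energy between the separate, relaxed molecules of the two sides at ωB97M-V/def2-TZVP//B3LYP-D3(BJ)/def2-SVP in the gas phase that comes to -55.5 kcal/mol. The blind forecast of -44.0 kcal/mol for the reaction energy in electronic energy between the separate, relaxed molecules of the two sides at ωB97M-V/def2-TZVP//B3LYP-D3(BJ)/def2-SVP in the gas phase lies 11.5 kcal/mol over the calculated value.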